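`Clc1cccc(CC[S@@H+:3][SiH2-:4])c1`

Both reactions share one reacting core: a sulfur atom, S3, that carries H3 and is bonded to the silicon atom Si4, with a formal positive charge on S3 and a formal negative charge on Si4. A two-carbon chain leads away from S3 in each case. The 3-chlorophenyl member is drawn as `Clc1cccc(CC[S@@H+:3][SiH2-:4])c1>>Clc1cccc(CC[S:3][SiH3:4])c1`, and the cyclopentyl member as `C1CCC(CC[S@@H+:3][SiH2-:4])C1>>C1CCC(CC[S:3][SiH3:4])C1`. In both, H3 moves from S3 to Si4: Si4-H3 forms and S3-H3 breaks in the same step, and the product carries no formal charges.

The one change lies at the far end of the chain, where a 3-chlorophenyl ring in one member takes the place of a cyclopentyl ring in the other. The ring is bonded to neither S3 nor Si4, nor to an atom next to them, and two methylene carbons stand between it and S3. Does a change at that distance reach the barrier at all? Does it alter how the two bonds change, what charge sits on the reacting atoms, or where the step ends?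

The energies first: the level is ωB97M-V/def2-TZVP//B3LYP-D3(BJ)/def2-SVP in the gas phase, the energies are given in electronic energy and a barrier is counted from the reactant at its lowest located minimum, unless something else is named. In the calculation, from the cyclopentyl member to the 3-chlorophenyl member the barrier in electronic energy above the reactant at its lowest located minimum at ωB97M-V/def2-TZVP//B3LYP-D3(BJ)/def2-SVP in the gas phase goes up by 1.3 kcal/mol, from 19.2 kcal/mol to 20.5 kcal/mol.

For the two transition states, charges are IAO charges and bond orders are Wiberg bond orders in the IAO basis, at B3LYP-D3(BJ)/def2-SVP. The chain joins the varied group to S3. The bond to ask about is S3-H3, and then Si4-H3. How far has each come, and what of the hydrogen in transit? Set side by side, the two members are about the same in the share of its change in bond order that Si4-H3 has made, the share of its change in bond order that S3-H3 has made and the charge on H3, all at the transition state. Within each member, S3-H3 and Si4-H3 are about equally far along at the transition state of the 3-chlorophenyl member, and Si4-H3 and S3-H3 are about equally far along at the transition state of the cyclopentyl member.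

The atoms that exchange the hydrogen come next. At the silicon end, the charge on Si4 at the transition state of the cyclopentyl member, 0.17 e, is more negative than that at the transition state of the 3-chlorophenyl member, 0.20 e. The sulfur end shows S3 with a charge of -0.06 e at the transition state of the 3-chlorophenyl member, alongside S3 with a charge of -0.04 e at the transition state of the cyclopentyl member.

Where does the step end? For the two products, the reaction energy in electronic energy between the reactant and the product, each at its lowest located minimum at ωB97M-V/def2-TZVP//B3LYP-D3(BJ)/def2-SVP in the gas phase for the 3-chlorophenyl member, -45.3 kcal/mol, is lower than that for the cyclopentyl member, -44.2 kcal/mol.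

Back at the barrier, the barrier in electronic energy above the reactant at its lowest located minimum at B3LYP-D3(BJ)/def2-SVP in the gas phase for the cyclopentyl member, 15.4 kcal/mol, and that for the 3-chlorophenyl member, 15.6 kcal/mol, are about the same.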